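On the drawing `CCC[C@:5]1(C)[CH2:6][O:3][C:9]1=O>>CCC[C:5](C)=[C:9]=O.[CH2:6]=[O:3]`, C5 carries a methyl group and an unbranched propyl chain and has no hydrogen of its own, C6 is a methylene group, and C9 carries the carbonyl oxygen. The step drawn here, read from left to right, is a [2+2] cycloreversion of a beta-lactone to a ketene and a carbonyl compound.

Notes on the reactant `CCC[C@:5]1(C)[CH2:6][O:3][C:9]1=O`: it is a lactone whose ring has four atoms. C5 is bonded to C6, C6 to O3, O3 to C9, and C9 back to C5. C5 holds four different substituents, namely the methyl group, the propyl chain, C6 and C9, and it is drawn as a stereocentre. O3 is the ring oxygen of the ester group and links the methylene carbon C6 to the carbonyl carbon C9. Both oxygens of the molecule are bonded to C9.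

Four bonds change, and all four are ring bonds. C5-C6 breaks and O3-C9 breaks. These two lie on opposite sides of the ring, so the ring comes apart into two fragments. The remaining two ring bonds stay in place: C5-C9 rises to a double bond, and C6-O3 rises to a double bond. Nothing changes in the bonds to the methyl group or the propyl chain, and the carbonyl group is drawn with its double bond on both sides.

One molecule gives two, the ketene `CCC[C:5](C)=[C:9]=O` and formaldehyde `[CH2:6]=[O:3]`, and neither has a ring. In the ketene, C5 bears the methyl group, the propyl chain and a double bond to C9, so the stereocentre is gone, while C9 now bears two double bonds, one to C5 and one to the carbonyl oxygen. In formaldehyde, C6 has its two hydrogens and a double bond to O3.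

Both barriers count from the reactant at its lowest located minimum, at B3LYP-D3(BJ)/def2-SVP, with geometries and harmonic frequencies of that level, as an ideal gas at 298.15 K and 1 atm; in this class one molecule passes through the saddle point. A Gibbs free energy of activation adds to the electronic barrier the changes in zero-point energy, thermal enthalpy and, times minus the temperature, entropy. This reaction's barrier: 59.5 kcal/mol in electronic energy, 55.5 kcal/mol in free energy; the correction is -4.0 kcal/mol. One molecule keeps its translation and nearly all its rotation: the entropy term alone comes to -1.0 kcal/mol. 166 reactions counted for the class: a median correction of -3.4 kcal/mol, four in five between -4.2 kcal/mol and -2.7 kcal/mol; here it lies inside that range. For a further reaction of the class: its electronic barrier less 3.4 kcal/mol, margin 0.8 kcal/mol: enough in at least four of five counted reactions. Here: 59.5 kcal/mol less 3.4 kcal/mol leaves 56.1 kcal/mol, against 55.5 kcal/mol computed: 0.6 kcal/mol apart, inside the margin.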